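Which bonds have to be made and broken in this reaction: `FC(F)(F)c1cccc([CH2:8][OH:6])c1.C/[CH:3]=[N:5]/C>>FC(F)(F)c1cccc([CH:8]=[O:6])c1.C[CH2:3][NH:5]C`?

As drawn, from left to right, this step is an uncatalysed transfer of two hydrogens from an alcohol to an imine.

Start with the hydrogens. H8-C8 breaks and H8-C3 forms. O6-H6 breaks and H6-N5 forms. Two bonds between heavy atoms change as well: C8-O6 rises to a double bond, and C3-N5 drops to a single bond.

Now look at where these atoms sit. The alcohol, `[OH:6][CH2:8]c1cccc(C(F)(F)F)c1`, has a six-membered benzene ring with two substituents, and one ring carbon stands between the two carbons that bear them. One substituent is the trifluoromethyl group. The other is the hydroxymethyl group, which holds the reacting atoms: C8 is joined to the ring, to O6 and to two hydrogens, one of them H8, and O6 bears H6.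

The imine, `C/[CH:3]=[N:5]/C`, is a chain of four heavy atoms. C3 carries a methyl group and one hydrogen, and it is doubly bonded to N5. N5 carries the second methyl group and no hydrogen. All the molecules in the reaction are drawn neutral, with no formal charge.

C8 and O6 are bonded neighbours in the alcohol, and C3 and N5 are bonded neighbours in the imine, so each molecule reacts across one bond. H8 passes from carbon to carbon, and H6 passes from oxygen to nitrogen. The bonds of the ring, of the trifluoromethyl group and of the two methyl groups of the imine stand outside the list of changes.

What is new in the products is an aldehyde group on the ring, `[O:6]=[CH:8]c1cccc(C(F)(F)F)c1`, where O6 bears no hydrogen and C8 keeps one, and a secondary amine, `C[CH2:3][NH:5]C`, where C3 has two hydrogens and N5 has the former H6.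

In this class two molecules meet at the saddle point; level, geometries and harmonic frequencies: B3LYP-D3(BJ)/def2-SVP; ideal gases, 298.15 K, 1 atm each; barriers count from the separated molecules.

A Gibbs free energy of activation adds to the electronic barrier the changes in zero-point energy, thermal enthalpy and, times minus the temperature, entropy.

The barrier goes from 15.9 kcal/mol in electronic energy to 26.3 kcal/mol in free energy: by +10.4 kcal/mol.

Two molecules become one unit at the saddle point, so free motion turns into vibration: the entropy term alone comes to +12.7 kcal/mol.

Over 76 counted reactions of the class: a median of +10.6 kcal/mol, +10.0 kcal/mol to +12.3 kcal/mol for four in five; here it lies inside that range.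

A margin of 1.7 kcal/mol around the electronic barrier plus 10.6 kcal/mol took in at least four in five of these reactions: keep it for a further reaction.

Here: 26.5 kcal/mol by the sum, 26.3 kcal/mol by the calculation: 0.2 kcal/mol apart, inside the margin. On the same geometries the more reliable ωB97M-V/def2-TZVP gives this step an electronic barrier of 26.3 kcal/mol.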